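The bonds to be made in `C[N+:3](=[CH2:7])[N-:2]C(=O)C(F)(F)F.FC(F)(F)[C:8]#[CH:1]>>C[N:3]1[CH2:7][CH:1]=[C:8](C(F)(F)F)[N:2]1C(=O)C(F)(F)F` are C7-C1 and N2-C8. C7-N3, a double bond in `[CH2:7]=[N+:3](C)[N-:2]C(=O)C(F)(F)F`, drops to a single bond. C1-C8, the triple bond of `[CH:1]#[C:8]C(F)(F)F`, is drawn as a double bond in `C[N:3]1[CH2:7][CH:1]=[C:8](C(F)(F)F)[N:2]1C(=O)C(F)(F)F`. The step drawn here, read from left to right, is a 1,3-dipolar cycloaddition of an azomethine imine to an alkyne. In the first reactant, N3 carries the methyl group and the formal positive charge, N2 carries the formal negative charge and the trifluoroacetyl group, and C7 is a methylene end. In the alkyne, C8 carries the trifluoromethyl group and C1 a hydrogen. C7 joins C1 and N2 joins C8, so a five-membered ring of N3, C7, C1, C8 and N2 closes. The saddle point of this step and the minima on both sides were optimised at B3LYP-D3(BJ)/def2-SVP in gas phase, and every other level named below is a single point on those geometries. How high is the barrier at the level of the optimisation? What do the other levels give on the same structures, and how far does each number differ?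

Here energies are given in electronic energy at B3LYP-D3(BJ)/def2-SVP in the gas phase and a barrier is counted from the separated molecules, unless something else is named. At the level of the optimisation, the step has a barrier of 7.9 kcal/mol in electronic energy above the separated molecules at B3LYP-D3(BJ)/def2-SVP in the gas phase. The opening single point yields a barrier of 13.9 kcal/mol in electronic energy above the separated molecules at B3LYP/6-31G(d)//B3LYP-D3(BJ)/def2-SVP in the gas phase. The next two levels share a functional and differ in basis set. One of them gives a barrier of 13.0 kcal/mol in electronic energy above the separated molecules at M06-2X/6-311+G(d,p)//B3LYP-D3(BJ)/def2-SVP in the gas phase. The other shows a barrier of 15.2 kcal/mol in electronic energy above the separated molecules at M06-2X/def2-TZVP//B3LYP-D3(BJ)/def2-SVP in the gas phase. The remaining level keeps that basis set and changes the functional. For this step it gives a barrier of 16.1 kcal/mol in electronic energy above the separated molecules at ωB97X-D/def2-TZVP//B3LYP-D3(BJ)/def2-SVP in the gas phase.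

How much energy separates the two sides of the step? The level of the optimisation gives a reaction energy of -62.8 kcal/mol in electronic energy between the separate, relaxed molecules of the two sides at B3LYP-D3(BJ)/def2-SVP in the gas phase. The opening single point yields a reaction energy of -55.2 kcal/mol in electronic energy between the separate, relaxed molecules of the two sides at B3LYP/6-31G(d)//B3LYP-D3(BJ)/def2-SVP in the gas phase. The pair that shares a functional gives a reaction energy of -59.7 kcal/mol in electronic energy between the separate, relaxed molecules of the two sides at M06-2X/6-311+G(d,p)//B3LYP-D3(BJ)/def2-SVP in the gas phase, and then a reaction energy of -57.5 kcal/mol in electronic energy between the separate, relaxed molecules of the two sides at M06-2X/def2-TZVP//B3LYP-D3(BJ)/def2-SVP in the gas phase. The remaining level shows a reaction energy of -59.3 kcal/mol in electronic energy between the separate, relaxed molecules of the two sides at ωB97X-D/def2-TZVP//B3LYP-D3(BJ)/def2-SVP in the gas phase.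

How large is the difference between each single point and the level of the optimisation at the saddle point? In the same order as before, set against B3LYP-D3(BJ)/def2-SVP, B3LYP/6-31G(d)//B3LYP-D3(BJ)/def2-SVP raises the barrier, counted from the separated molecules, by 6.0 kcal/mol; both barriers are in electronic energy in the gas phase. For the pair that shares a functional, set against B3LYP-D3(BJ)/def2-SVP, M06-2X/6-311+G(d,p)//B3LYP-D3(BJ)/def2-SVP raises the barrier, counted from the separated molecules, by 5.1 kcal/mol; both barriers are in electronic energy in the gas phase. For its partner, set against B3LYP-D3(BJ)/def2-SVP, M06-2X/def2-TZVP//B3LYP-D3(BJ)/def2-SVP raises the barrier, counted from the separated molecules, by 7.3 kcal/mol; both barriers are in electronic energy in the gas phase. For the remaining level, set against B3LYP-D3(BJ)/def2-SVP, ωB97X-D/def2-TZVP//B3LYP-D3(BJ)/def2-SVP raises the barrier, counted from the separated molecules, by 8.2 kcal/mol; both barriers are in electronic energy in the gas phase.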